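`[CH:1]#[N+:8][S-:2].CC/[CH:3]=[CH:9]/C=O>>CC[C@@H:3]1[CH:1]=[N:8][S:2][C@H:9]1C=O`

`[CH:1]#[N+:8][S-:2].CO/[CH:3]=[CH:9]/C=O>>CO[C@H:3]1[CH:1]=[N:8][S:2][C@@H:9]1C=O`

The two reactions drawn here belong to one class: read from left to right, each is a 1,3-dipolar cycloaddition of a nitrile sulfide to an alkene.

Same in both: the nitrile sulfide, with C1 triple-bonded to N8 and N8 bonded to S2, a formal plus charge on N8 and a formal minus charge on S2. Its partner in both is an alkene with the double bond C3-C9 and a formyl group on C9. Two bonds form in both reactions: C1-C3 and S2-C9. C1-N8 drops to a double bond, C3-C9 drops to a single bond, and no bond breaks as drawn. The one change is the group on C3: the ethyl member has an ethyl group there, the methoxy member a methoxy group bound through its oxygen. That group sits directly on a reacting atom, one end of the new C1-C3 bond. Each product is a five-membered ring of C1, N8, S2, C9 and C3, with a double bond between C1 and N8, the formyl group on C9, and the ethyl or methoxy group on C3.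

Which barrier is the lower is said only for gaps over 1.0 kcal/mol; either member's barrier starts from the separated molecules; all barriers here are electronic energies from one level, B3LYP-D3(BJ)/def2-SVP; the geometries come from the gas phase for both media.

The barriers in the gas phase are 2.4 kcal/mol for the ethyl member and 6.2 kcal/mol for the methoxy member: the ethyl member has the lower barrier, by 3.8 kcal/mol.

In a conductor-like polarizable continuum model of toluene the calculation gives 3.7 kcal/mol for the ethyl member and 8.4 kcal/mol for the methoxy member; the ethyl member's is the lower by 4.7 kcal/mol.

From the gas phase to the conductor-like model of toluene the ethyl member's barrier moves by +1.3 kcal/mol and the methoxy member's by +2.2 kcal/mol; the gap, the methoxy member's barrier less the ethyl member's, goes from +3.8 kcal/mol to +4.7 kcal/mol: a move of 0.9 kcal/mol.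

Across 522 counted pairs of 364 reactions in this class, the median size of a barrier's move is 1.5 kcal/mol, that of a gap's move 0.3 kcal/mol; 0.6 kcal/mol or less is the move of eight gaps in ten; counted over the 284 pairs whose gap is called in the gas phase: the same order in the conductor-like model of toluene in 258, the other order in none, too close to call in 26; this pair is among those counted.

Turning to a further pair of the class, what the gap is in the gas phase serves as the estimate in the conductor-like model of toluene, and eight of ten stay within 0.6 kcal/mol of that; a single barrier is another matter: its median move, 1.5 kcal/mol, is at least twice the gap's, 0.3 kcal/mol; these numbers are on the change of medium alone, not on how true the continuum model is.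

For this pair the gap's move is 0.9 kcal/mol: beyond the 0.6 kcal/mol that covers eight cases of ten; and the order stands: the lower barrier is the ethyl member's in the gas phase and in the conductor-like model of toluene.

How often such an estimate holds was counted on some computed cases of the class; for further cases it may hold less often.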